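`C[N-:1][N+:3]#[C:6]c1ccc(F)cc1.CO[C:2]#[CH:8]>>CO[c:2]1[n:1](C)[n:3][c:6](-c2ccc(F)cc2)[cH:8]1`

`C[N-:1][N+:3]#[C:6]C(F)(F)F.CO[C:2]#[CH:8]>>CO[c:2]1[n:1](C)[n:3][c:6](C(F)(F)F)[cH:8]1`

The two reactions drawn here belong to one class: read from left to right, each is a 1,3-dipolar cycloaddition of a nitrile imine to an alkyne.

In both reactions the alkyne is the same molecule, `[CH:8]#[C:2]OC`, with a triple bond C8-C2, a methoxy group on C2 and a hydrogen on C8. The nitrile imine also keeps the same chain of three atoms in both: N1 bears a methyl group and the formal negative charge, N3 bears the formal positive charge, and C6 is joined to N3 by a triple bond. The 4-fluorophenyl member and the trifluoromethyl member form the same two bonds: C6-C8, which joins the carbon of the nitrile imine to the hydrogen-bearing alkyne carbon, and N1-C2, which joins the methylated nitrogen to the methoxy-bearing alkyne carbon. As drawn, no pair of bonded atoms comes apart. C6-N3 and C8-C2, drawn as triple bonds in the reactants, are drawn as ring bonds in the products.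

The one group that is changed stands on C6, an atom of the new bond C6-C8. In the 4-fluorophenyl member, C6 carries a benzene ring with fluorine at the position opposite its point of attachment. In the trifluoromethyl member, C6 carries a carbon bearing three fluorines. The products are the pyrazoles `CO[c:2]1[cH:8][c:6](-c2ccc(F)cc2)[n:3][n:1]1C` and `CO[c:2]1[cH:8][c:6](C(F)(F)F)[n:3][n:1]1C`, each with a ring of five atoms in the sequence N1, N3, C6, C8, C2.

Each structure is the one optimised at B3LYP-D3(BJ)/def2-SVP, whatever the level of its energy; both members' barriers are counted from the separated molecules; which barrier is the lower is said only for gaps over 1.0 kcal/mol; the kind of energy and the medium stay the same throughout: electronic energy, in the gas phase. The 4-fluorophenyl member comes to a barrier of 10.3 kcal/mol at B3LYP/def2-SVP, the trifluoromethyl member to one of 8.8 kcal/mol: the two lie 1.5 kcal/mol apart, and the trifluoromethyl member has the lower barrier. At B3LYP-D3(BJ)/def2-SVP the barrier is 3.8 kcal/mol for the 4-fluorophenyl member and 3.8 kcal/mol for the trifluoromethyl member, alike to the tenth and so too close to call. With the change of level the 4-fluorophenyl member's barrier moves by -6.5 kcal/mol and the trifluoromethyl member's by -5.0 kcal/mol: the gap (the trifluoromethyl member's barrier less the 4-fluorophenyl member's) goes from -1.5 kcal/mol to 0.0 kcal/mol and so moves by 1.5 kcal/mol. Over 35 counted pairs, made of 56 reactions of this class, a gap moves by 0.8 kcal/mol in the median where a barrier moves by 6.2 kcal/mol (sizes alone), and by 1.0 kcal/mol or less in eight pairs of ten; of the 21 pairs whose gap is called at B3LYP/def2-SVP, the order at B3LYP-D3(BJ)/def2-SVP is the same in 15, the reverse in none and too close to call in 6; the count takes in this pair too. For a further pair of this class, the gap at B3LYP/def2-SVP stands for the gap at B3LYP-D3(BJ)/def2-SVP, give or take 1.0 kcal/mol in eight cases of ten; a single barrier is another matter: its median move, 6.2 kcal/mol, is at least twice the gap's, 0.8 kcal/mol; the 1.0 kcal/mol comes from the spread of the gaps' moves and says nothing of the error of either level. Here the gap moves by 1.5 kcal/mol, which is beyond the allowance of 1.0 kcal/mol; the pair's order, called at B3LYP/def2-SVP, comes too close to call at B3LYP-D3(BJ)/def2-SVP.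

How often such an estimate holds was counted on some computed cases of the class; for further cases it may hold less often.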